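`c1c(C(NCCOC)=O)cc(CNc2[c:9]c(c(cc2)Cl)OC[CH:4]=[CH2:6])cc1-c1ccc2c(Cl)ccnc2c1`

I begin with two bonds, C6-C9 and C6-C4, and I read them off this drawing: `c1c(C(NCCOC)=O)cc(CNc2[c:9]c(c(cc2)Cl)OC[CH:4]=[CH2:6])cc1-c1ccc2c(Cl)ccnc2c1>>N(CCOC)C(c1cc(-c2cc3c(cc2)c(ccn3)Cl)cc(CNc2ccc(c3[c:9]2[CH2:6][CH:4]CO3)Cl)c1)=O`. C6-C9 forms. That is the one new bond. Nothing drawn breaks. C6-C4 falls to a single bond. The change drawn is an attack of an aryl radical on an allyl group that makes a six-membered ring.

Now the neighbours. C9 is a ring carbon drawn as a radical, with no hydrogen on it. It sits between the ring carbon carrying the nitrogen and the ring carbon carrying the oxygen. The ring chlorine stands on the far side of that oxygen-bearing carbon. C6 is the terminal methylene of the allyl group. C4 is its neighbour and carries one hydrogen. A methylene joins C4 to the oxygen. In the product, C4 is the radical centre.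

Two questions are open. How long is the new bond at the transition state? And how much has C6-C4 stretched there? I take the reactant as my reference. The calculation shows a C6-C4 distance of 1.32 Å in the path's first minimum. I turn to the saddle point. The computed structure shows C6-C9 at 2.27 Å in the transition state and C6-C4 measuring 1.35 Å at the transition state. I set the product beside these two pictures. It has a C6-C9 distance of 1.51 Å at the product end and C6-C4 measuring 1.49 Å at the path's end.

I am ready for the energies: the zero is the starting minimum, with gas-phase electronic energy. A neural network potential named OrbMol v2 gave both energies and geometries. How high is the climb? In the calculation, the step has a barrier of 10.5 kcal/mol. Where does the product lie? The computed step carries a reaction energy of -32.9 kcal/mol, from one end of the path to the other. The barrier comes from one initial conformer. The potential imitates ωB97M-V in def2-TZVPD.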